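`CO[C:9]1=[C:2](C(C)C)[C@H:4]2CC[C@@H:8]1[C:5]2=[O:6]`

The carbonyl carbon C5 carries the oxygen O6 and stands as a one-atom bridge between C4 and C8. Each of these two bridgehead carbons bears one hydrogen, and two methylene carbons link them on one side. On the other side, C4 is bonded to C2, which bears the isopropyl group, and C8 is bonded to C9, which bears the methoxy group. C2 and C9 share the one carbon-carbon double bond of the molecule.

The step as drawn is `CO[C:9]1=[C:2](C(C)C)[C@H:4]2CC[C@@H:8]1[C:5]2=[O:6]>>CO[C:9]1=[CH:8]CC[CH:4]=[C:2]1C(C)C.[C-:5]#[O+:6]`.

As drawn, from left to right, this step is a cheletropic loss of carbon monoxide from a cyclic ketone to a diene.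

Which bonds change? Two bonds break, C4-C5 and C8-C5, and the bridge departs with its oxygen. In the ring that remains, C4-C2 rises to a double bond and C9-C8 rises to a double bond, while C2-C9 drops to a single bond; in the departing bridge, C5-O6 rises to a triple bond.

How high is the saddle point between these two ends? An energy needs a convention: here the level is ωB97M-V/def2-TZVP//B3LYP-D3(BJ)/def2-SVP in the gas phase, energies are told in electronic energy and a barrier is measured from the reactant at its lowest located minimum, save where something else is named. The climb comes out as a barrier of 37.5 kcal/mol at ωB97M-V/def2-TZVP//B3LYP-D3(BJ)/def2-SVP in the gas phase, in electronic energy, above the reactant at its lowest located minimum.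

From where else can the count begin? The path itself offers a second starting point, and from it the saddle point carries a barrier of 37.5 kcal/mol at ωB97M-V/def2-TZVP//B3LYP-D3(BJ)/def2-SVP in the gas phase, in electronic energy, above the minimum at the reactant end of the path.

What becomes of the number when the structures stay and the level of theory changes? In the calculation, one set of structures, the saddle point and the minima on both sides as optimised at B3LYP-D3(BJ)/def2-SVP, gives a barrier in electronic energy above the reactant at its lowest located minimum in the gas phase of 33.7 kcal/mol at B3LYP-D3(BJ)/def2-SVP, 34.7 kcal/mol at M06-2X/6-311+G(d,p), 34.7 kcal/mol at M06-2X/def2-TZVP, 40.3 kcal/mol at PBE0-D3(BJ)/def2-SVP and 37.5 kcal/mol at ωB97M-V/def2-TZVP.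

How far does each level stand from the one that produced the geometries? Set against B3LYP-D3(BJ)/def2-SVP, M06-2X/6-311+G(d,p)//B3LYP-D3(BJ)/def2-SVP moves the barrier, counted from the reactant at its lowest located minimum, by 1.0 kcal/mol: the two values count as about the same; both barriers are in electronic energy in the gas phase. Then, for the next level, set against B3LYP-D3(BJ)/def2-SVP, M06-2X/def2-TZVP//B3LYP-D3(BJ)/def2-SVP moves the barrier, counted from the reactant at its lowest located minimum, by 1.0 kcal/mol: the two values count as about the same; both barriers are in electronic energy in the gas phase. And for the remaining one, set against B3LYP-D3(BJ)/def2-SVP, PBE0-D3(BJ)/def2-SVP//B3LYP-D3(BJ)/def2-SVP raises the barrier, counted from the reactant at its lowest located minimum, by 6.6 kcal/mol; both barriers are in electronic energy in the gas phase.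

Where does the step lead? The path ends at the diene `COC1=CCCC=C1C(C)C` and carbon monoxide, `[C-]#[O+]`. The step has a reaction energy of 3.0 kcal/mol at ωB97M-V/def2-TZVP//B3LYP-D3(BJ)/def2-SVP in the gas phase, in electronic energy, between the minima at the two ends of the path. The geometry level gives a reaction energy of 4.7 kcal/mol at B3LYP-D3(BJ)/def2-SVP in the gas phase, in electronic energy, between the minima at the two ends of the path.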